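`O=C1CC[N+:2](=[CH2:8])[N-:4]1.CC(=O)N(C)[CH:5]=[CH2:1]`

The methylene carbon C8 in `O=C1CC[N+:2](=[CH2:8])[N-:4]1` is doubly bonded to the ring nitrogen N2, which carries the formal positive charge. N2 is bonded directly to N4, which carries the formal negative charge and stands next to the ring carbonyl group. Two methylene groups in the ring lead from N2 round to the carbonyl carbon. The ring of this molecule has five atoms. The alkene `CC(=O)N(C)[CH:5]=[CH2:1]` has two different ends. C5 carries one hydrogen and the amide nitrogen, and that nitrogen also bears a methyl group and an acetyl group. C1 is a methylene end with two hydrogens.

Read across the arrow, the step is `O=C1CC[N+:2](=[CH2:8])[N-:4]1.CC(=O)N(C)[CH:5]=[CH2:1]>>CC(=O)N(C)[C@@H:5]1[CH2:8][N:2]2CCC(=O)[N:4]2[CH2:1]1`. The step drawn here, read from left to right, is a 1,3-dipolar cycloaddition of an azomethine imine to an alkene. Two bonds form, C8-C5 and N4-C1. C8-N2 drops to a single bond, and C5-C1 drops to a single bond. The product carries no formal charge on N2 or N4. The amide group stays on C5, and the ring carbonyl group stays next to N4. The product `CC(=O)N(C)[C@@H]1CN2CCC(=O)N2C1` has two five-membered rings that share a nitrogen-nitrogen bond.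

The transition state on this path has the endo shape. The path has a single stage. Here the level is B3LYP-D3(BJ)/def2-SVP in the gas phase, energies are told in electronic energy and a barrier is measured from the complex of the two partners, save where something else is named. Bond orders are Wiberg bond orders in the IAO basis and charges are IAO charges.

The atoms to look at are C8 and C5 on the one side, N4 and C1 on the other. At 26% of the stretch of the path in which the bonds change, the electronic energy at B3LYP-D3(BJ)/def2-SVP in the gas phase is 13.6 kcal/mol above the complex of the two partners, with C8-C5 at 2.46 Å (bond order 0.13), N4-C1 at 2.40 Å (0.13).

Where does the transition state lie? The transition state lies at 51% of the stretch of the path in which the bonds change. How far have the bond changes come at the transition state? Judged by how far the bond changes have come at the transition state, 41% on average (under 40% early, over 60% late), the transition state is central; the per cent of the stretch says where it lies on the way, which is another measure. How high does the transition state stand? The calculation gives a barrier of 19.9 kcal/mol in electronic energy above the complex of the two partners at B3LYP-D3(BJ)/def2-SVP in the gas phase. Beside it stands a barrier of 21.4 kcal/mol in electronic energy above the complex of the two partners at ωB97M-V/def2-TZVP//B3LYP-D3(BJ)/def2-SVP in the gas phase.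

The atoms to look at again are C8, C5, N4 and C1. At 75% of the stretch of the path in which the bonds change, the electronic energy at B3LYP-D3(BJ)/def2-SVP in the gas phase is 8.4 kcal/mol above the complex of the two partners, with C8-C5 at 1.78 Å (bond order 0.80), N4-C1 at 1.91 Å (0.68). The point at 75% of that stretch is not the path's end: its energy stands 33.8 kcal/mol above the minimum at the product end of the path. The whole step has a reaction energy of -25.4 kcal/mol in electronic energy between the minima at the two ends of the path at B3LYP-D3(BJ)/def2-SVP in the gas phase.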